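In `COC(=O)C[C:7]1=[CH:10][CH:9]=[CH:4][CH2:2][S:8](=O)(=O)[CH2:5]1>>COC(=O)C[C:7](/[CH:10]=[CH:9]\[CH:4]=[CH2:2])=[CH2:5].O=[S:8]=O`, the sulfone group at S8 stands between two methylene carbons, C2 and C5, and each of these carbons is also bonded to one end of a conjugated diene: C2 to C4 and C5 to C7. The step drawn here, read from left to right, is a cheletropic loss of sulfur dioxide from a 2,7-dihydrothiepine 1,1-dioxide to a hexa-1,3,5-triene whose middle double bond is cis along the chain. The reactant `COC(=O)C[C:7]1=[CH:10][CH:9]=[CH:4][CH2:2][S:8](=O)(=O)[CH2:5]1` is a seven-membered ring built from S8, C2, C4, C9, C10, C7 and C5, with its double bonds drawn at C4-C9 and C10-C7. C7 carries the side chain, a methylene group bearing the methyl ester, and C10, C9 and C4 each carry one hydrogen. The two bonds to sulfur, C2-S8 and C5-S8, break in this step, and S8 leaves with its two oxygens as sulfur dioxide, `O=S=O`. C4-C9 and C10-C7 each drop to a single bond. C2-C4, C9-C10 and C7-C5 each rise to a double bond. In the open-chain product `[CH2:2]=[CH:4]/[CH:9]=[CH:10]\[C:7](=[CH2:5])CC(=O)OC`, C2 and C5 are terminal methylene carbons. Both barriers are electronic energies in the gas phase, counted from the reactant at its lowest located minimum, on geometries from B3LYP-D3(BJ)/def2-SVP. The barrier of this step: 20.3 kcal/mol at B3LYP-D3(BJ)/def2-SVP; 37.0 kcal/mol at ωB97M-V/def2-TZVP; the move, +16.7 kcal/mol. In its class, 109 steps computed alike, the same change comes to +16.9 kcal/mol in the median and to between +16.1 kcal/mol and +17.3 kcal/mol in eight of ten: this step lies inside that span. Take the barrier at B3LYP-D3(BJ)/def2-SVP of a next step computed alike and add the median of its class; the barrier at ωB97M-V/def2-TZVP should lie within 0.8 kcal/mol of that: of the steps counted, eight of ten or more bear that out. If nothing is added, this step's barrier at B3LYP-D3(BJ)/def2-SVP is 16.7 kcal/mol off the one at ωB97M-V/def2-TZVP; the class's median added gives a sum of 37.2 kcal/mol, 0.2 kcal/mol away: within the allowance. This step is itself among the 109 steps counted.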